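Notes to self: read the drawing before anything else. In `c1ccc([C:2]#[N+:9][S-:1])cc1.CCOC(=O)C[C:5]#[CH:4]>>CCOC(=O)C[c:5]1[c:2](-c2ccccc2)[n:9][s:1][cH:4]1`, a phenyl ring sits on C2, C2 is triply bonded to N9, and N9 carries S1, the terminal sulfur with the formal negative charge. On the alkyne, C4 is the terminal carbon with its hydrogen, and C5 carries a methylene that leads to the ethyl ester group. Two bonds form, C2-C5 and S1-C4. The product is drawn with a five-membered ring.

The step drawn here, read from left to right, is a 1,3-dipolar cycloaddition of a nitrile sulfide to an alkyne.

The forecaster reasoned that a reactive, short-lived nitrile sulfide would demand no strongly activated partner. It thought the ester group would act on the alkyne only through a mild inductive pull. The forecaster expected the phenyl-bearing C2 reaching the substituted C5 to add somewhat to the barrier. It expected the aromatic stabilization of the new ring to be only partly felt at the transition state. The forecaster concluded that the barrier would be of the size usual for nitrile-type dipoles adding to simple alkynes. For the overall change, the forecaster expected the trade of pi bonds for two sigma bonds and an aromatic ring to be downhill. It expected the weak sulfur-carbon and sulfur-nitrogen ring bonds to temper that.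

Convention for everything below: unless the sentence names something else, read every energy as electronic energy at ωB97M-V/def2-TZVP on geometries from B3LYP-D3(BJ)/def2-SVP in the gas phase and every barrier as measured from the separated molecules. The calculation finds a 10.1 kcal/mol barrier above the separated molecules, in electronic energy at ωB97M-V/def2-TZVP//B3LYP-D3(BJ)/def2-SVP in the gas phase. The blind forecast of 17.0 kcal/mol for the barrier in electronic energy above the separated molecules at ωB97M-V/def2-TZVP//B3LYP-D3(BJ)/def2-SVP in the gas phase was 6.9 kcal/mol too high.

Now the kinds of energy, one at a time. Zero-point energy is the vibrational energy that a molecule keeps even in its lowest vibrational state. With that term included, the saddle point sits at a 10.9 kcal/mol barrier above the separated molecules, in electronic energy with zero-point energy at ωB97M-V/def2-TZVP//B3LYP-D3(BJ)/def2-SVP in the gas phase. Next comes a 10.5 kcal/mol barrier above the separated molecules, in enthalpy at ωB97M-V/def2-TZVP//B3LYP-D3(BJ)/def2-SVP in the gas phase. The harmonic treatment then brings a 24.2 kcal/mol barrier above the separated molecules, in free energy (harmonic, 1 atm) at ωB97M-V/def2-TZVP//B3LYP-D3(BJ)/def2-SVP in the gas phase. Its counterpart for the other standard state is a 22.3 kcal/mol barrier above the separated molecules, in free energy (harmonic, 1 M) at ωB97M-V/def2-TZVP//B3LYP-D3(BJ)/def2-SVP in the gas phase. The low modes enter through a 24.9 kcal/mol barrier above the separated molecules, in free energy (low modes after Grimme, 1 atm) at ωB97M-V/def2-TZVP//B3LYP-D3(BJ)/def2-SVP in the gas phase. The last entry in this series is a 23.1 kcal/mol barrier above the separated molecules, in free energy (low modes after Grimme, 1 M) at ωB97M-V/def2-TZVP//B3LYP-D3(BJ)/def2-SVP in the gas phase.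

Two partners offer two zeros: the separated molecules and the complex they form. Counted from the complex of the two partners the barrier in electronic energy at B3LYP-D3(BJ)/def2-SVP in the gas phase is 10.7 kcal/mol higher than counted from the separated molecules. One caution: in a basis of this size each partner borrows the other's basis functions once the two are close, which lowers the complex and the transition state by a few kcal/mol against the separated molecules (basis-set superposition).

Now take the complex as the zero. From there the saddle point stands at an 18.8 kcal/mol barrier above the complex of the two partners, in electronic energy at ωB97M-V/def2-TZVP//B3LYP-D3(BJ)/def2-SVP in the gas phase. The same zero also carries a 20.9 kcal/mol barrier above the complex of the two partners, in free energy (harmonic, 1 atm) at ωB97M-V/def2-TZVP//B3LYP-D3(BJ)/def2-SVP in the gas phase.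

Where does the step lead? The step ends with a -87.8 kcal/mol reaction energy between the separate, relaxed molecules of the two sides, in electronic energy at ωB97M-V/def2-TZVP//B3LYP-D3(BJ)/def2-SVP in the gas phase. On the overall energy change, the blind forecast of -66.0 kcal/mol for the reaction energy in electronic energy between the separate, relaxed molecules of the two sides at ωB97M-V/def2-TZVP//B3LYP-D3(BJ)/def2-SVP in the gas phase was 21.8 kcal/mol too high. The path spans a -78.5 kcal/mol reaction energy between the minima at the two ends of the path, in electronic energy at ωB97M-V/def2-TZVP//B3LYP-D3(BJ)/def2-SVP in the gas phase. Beside it stands a -69.8 kcal/mol reaction energy between the minima at the two ends of the path, in electronic energy at B3LYP-D3(BJ)/def2-SVP in the gas phase.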